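Notes to self, starting with the groups on and next to the reacting atoms, read straight off the drawing: `[OH+]=C([CH:1]=[CH2:6])/[CH:9]=[CH:3]/c1cccc(C(F)(F)F)c1>>OC1=[CH:9][C@@H:3](c2cccc(C(F)(F)F)c2)[CH2:6][CH+:1]1`. On the left, one unlabelled carbon in the middle carries the hydroxyl oxygen, and the positive charge is drawn on that oxygen. This carbon has two arms. In one arm it is joined to C1, which has one hydrogen and a double bond to C6, and C6 is a bare methylene end with two hydrogens and no other group. In the other arm it is joined to C9, which has one hydrogen and a double bond to C3, drawn trans. C3 carries one hydrogen and a phenyl ring. The trifluoromethyl group sits on that phenyl ring at the meta position, so it is on the ring carbon two positions along from the one attached to C3, and C3 does not bear it directly. The two ends of the chain, then, differ as drawn: C6 has hydrogens alone, and C3 has the substituted ring.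

As drawn, from left to right, this step is a Nazarov cyclisation.

Now the bonds, as drawn. C6-C3 forms, joining the methylene end to the carbon with the phenyl ring. It is the one new bond in this step, and no bond between the labelled atoms breaks. C6-C1 drops to a single bond. C9-C3 drops to a single bond too. No hydrogen moves: each carbon keeps the hydrogens it had, and the oxygen keeps its own.

The right side is a five-membered ring. Going round it: the carbon with the hydroxyl group, C9, C3, C6, C1, and back to the start. The carbon-oxygen bond is drawn double on the left and single on the right, and the carbon with the hydroxyl group now has its double bond to C9. The positive charge is drawn on C1, which keeps its one hydrogen and sits next to the hydroxyl-bearing carbon. C6 is now a ring methylene between C1 and C3. C3 is drawn as a stereocentre, with hydrogen, the phenyl ring, C9 and C6 around it.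

A bond's progress is the share made of its change in Wiberg bond order from end to end of the path; the energies, electronic, in the gas phase, at B3LYP-D3(BJ)/def2-SVP, count from the minimum at the reactant end of the path. This step's barrier is 23.6 kcal/mol and its reaction energy +12.6 kcal/mol. The saddle point has C6-C3 at 1.97 Å (bond order 0.51). 51%: so far the forming bond has come at the saddle point; over 34 steps of the class, computed alike, the median is 45%, and the middle eight tenths run from 36% to 51%: this step lies at the upper edge of that span. Up to a reaction energy of -2.8 kcal/mol, their median, these steps make up the half with the lower reaction energies, with saddle points at a median of 38%; the other half at 48%: in this class the bonds have come less far at the saddle points of the steps with the lower reaction energies; this step is of the half with the higher reaction energies. Beside two other classes computed alike, from the most downhill on, each with its median reaction energy and the median of how far the bonds have come at its saddle points: 196 steps of the kind a retro-Diels-Alder loss of dinitrogen from the bicyclic adduct of an azine and an alkene: -35.2 kcal/mol, 39%; 174 steps of the kind a 6 pi electrocyclic ring closure: -22.7 kcal/mol, 40%; this step's own class, 34 steps: -2.8 kcal/mol, 45%.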